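Let us begin with what the forecaster has in front of it: the two structures, the bonds that change, the level, the medium and the question. It sees no energy, no distance and no bond order from the calculation. We put the same drawing on the board: `Clc1cccc(/[CH:6]=[S+:8]/[O-:5])c1.FC(F)(F)[C:2]#[CH:4]>>FC(F)(F)[C:2]1=[CH:4][C@H:6](c2cccc(Cl)c2)[S:8][O:5]1`. As drawn, from left to right, this step is a 1,3-dipolar cycloaddition of a sulfine (a thiocarbonyl oxide) to an alkyne. Of the two molecules, partner A is `[O-:5]/[S+:8]=[CH:6]/c1cccc(Cl)c1`, which bears O5, C6 and S8, and partner B is `[CH:4]#[C:2]C(F)(F)F`, which bears C2 and C4.

Let us read the drawing together. In partner A, C6 carries the chlorinated aryl ring and a hydrogen and is double-bonded to S8, and S8 carries O5. In partner B, C2 carries the trifluoromethyl group, C4 carries a hydrogen, and a triple bond joins the two. Two bonds form, C6-C4 and O5-C2. C6-S8 drops to a single bond, and C4-C2 ends as a double bond. The product ring has five atoms: O5, C2, C4, C6 and S8.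

Now we follow the forecaster from these structures alone. The forecaster reasoned that C6 would be the nucleophilic end of the dipole. It reasoned that C4, the alkyne carbon away from the trifluoromethyl group, would accept electrons most readily. The forecaster concluded that the main interaction would run from C6 to C4, and that O5-C2 would mainly complete the ring. It expected the carbon-carbon contact to be the shorter of the two at the transition state. The forecaster argued that bending the linear triple bond would cost energy, and that the aryl ring on C6 would add a little to the barrier. It expected the trifluoromethyl group to help the main interaction. From this it guessed one figure for the barrier above the complex of the two partners. The forecaster pictured both new bonds still long and the alkyne already bending, and it concluded that the transition state would sit roughly midway and be central.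

Now we turn to the calculation. The path runs in one stage. For the carbon-carbon contact, we mark on the board a C6-C4 distance of 1.51 Å at the product end of the path. The optimised transition state has a C6-C4 distance of 2.24 Å at the transition state. The forecast of 2.20 Å for C6-C4 came out 0.04 Å too short, which counts as a hit. We write the oxygen-carbon contact beside it, with an O5-C2 distance of 1.35 Å at the product end of the path. In the same structure we then read an O5-C2 distance of 2.10 Å at the transition state. For this contact, the forecast of 2.40 Å for O5-C2 came out 0.30 Å too long. The guess that the carbon-carbon contact would be the shorter at the transition state does not hold: it is the longer.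

Next we turn from lengths to bond orders, and by bond order is meant the Wiberg bond order in the IAO basis, by charge the IAO charge, at B3LYP-D3(BJ)/def2-SVP. The bond order of C6-C4 at the transition state, 0.32, and that of O5-C2, 0.30, are about the same. The bonds that the partners bring with them carry a bond order of 1.31 for C6-S8 at the transition state, a bond order of 2.50 for C4-C2 and a bond order of 1.16 for O5-S8. How far along the path does that put us? C6-C4 stands at 31% of its change in bond order, and O5-C2 stands at 27% of its change in bond order. The two forming bonds have made 29% of their change in bond order on average. The blind forecast that the transition state would be central does not hold: this is an early transition state.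

That leaves the energies. The level is ωB97M-V/def2-TZVP//B3LYP-D3(BJ)/def2-SVP in the gas phase and the energies are given in electronic energy, unless something else is named; a barrier is counted from the complex of the two partners. For the whole step the calculation arrives at a reaction energy in electronic energy between the minima at the two ends of the path at ωB97M-V/def2-TZVP//B3LYP-D3(BJ)/def2-SVP in the gas phase that comes to -53.7 kcal/mol. What does the climb cost on the geometry's own footing? From the two partners apart, we write down an 8.3 kcal/mol barrier in electronic energy above the separated molecules at B3LYP-D3(BJ)/def2-SVP in the gas phase. Counted from the complex, the figure on the board is a 13.0 kcal/mol barrier in electronic energy above the complex of the two partners at B3LYP-D3(BJ)/def2-SVP in the gas phase. Keep basis-set superposition in mind: with a double-zeta basis, partners that sit close use each other's basis functions, so the complex and the saddle point both come out a few kcal/mol too low relative to the separated molecules. Where does the energy go, partner by partner? The electronic distortion energy of partner A at B3LYP-D3(BJ)/def2-SVP in the gas phase, 9.8 kcal/mol, and that of partner B, 9.6 kcal/mol, are about the same. Against that stands an electronic interaction energy of -11.1 kcal/mol between the two distorted partners at the transition state at B3LYP-D3(BJ)/def2-SVP in the gas phase. On the orbital side, the gap from the HOMO of partner A to the LUMO of partner B at B3LYP-D3(BJ)/def2-SVP, 6.1 eV, and the gap from the HOMO of partner B to the LUMO of partner A at B3LYP-D3(BJ)/def2-SVP, 6.0 eV, are about the same. Now we keep the geometries and change the functional. The barrier in electronic energy above the complex of the two partners in the gas phase, always with the saddle point and the minima on both sides as optimised at B3LYP-D3(BJ)/def2-SVP, comes to 13.0 kcal/mol at B3LYP-D3(BJ)/def2-SVP, 16.0 kcal/mol at M06-2X/6-311+G(d,p), 20.4 kcal/mol at M06-2X/def2-TZVP, 16.4 kcal/mol at PBE0-D3(BJ)/def2-TZVP and 19.7 kcal/mol at ωB97M-V/def2-TZVP. The blind forecast of 18.0 kcal/mol for the barrier in electronic energy above the complex of the two partners at ωB97M-V/def2-TZVP//B3LYP-D3(BJ)/def2-SVP in the gas phase came out 1.7 kcal/mol too low, which counts as a hit.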